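The bonds that have to be made and broken can be read off the labelled reaction `C[C:9]#[N+:8][N-:2]/[C:1](C)=[N:7]/c1cccc(C#N)c1>>C[c:9]1[n:8][n:2][c:1](C)[n:7]1-c1cccc(C#N)c1`. As drawn, from left to right, this step is a ring closure of an N-imidoyl nitrile imine to a 4H-1,2,4-triazole. C9-N7 is the one new bond, and no bond breaks. The left side is a single open-chain molecule, and the right side is a single cyclic molecule built from the same atoms. C9 stands at one end of the reacting chain and N7 at the other, with N8, N2 and C1 between them. On the reactant side, C9-N8 is drawn as a triple bond, N2-C1 as a single bond and C1-N7 as a double bond. N8 carries a formal positive charge and N2 a formal negative charge. The product is neutral, with both formal charges gone. Its five-membered ring contains three nitrogen atoms and two carbon atoms. Written with localised bonds, this ring shows the remaining changes: C9-N8 drops to a double bond, N2-C1 rises to a double bond and C1-N7 drops to a single bond. At the new bond, C9 carries a methyl group and N7 carries a phenyl ring with a cyano group in the meta position. C1 carries the second methyl group. The class is one in which one molecule becomes another; a single level serves throughout, B3LYP-D3(BJ)/def2-SVP in the gas phase, for geometries and harmonic frequencies too; both reaction energies are taken between the reactant and the product, each at its lowest located minimum, the reactant side's energy being taken off the product side's. The electronic reaction energy of this step, -48.4 kcal/mol, becomes -46.2 kcal/mol with zero-point energy: the correction amounts to +2.2 kcal/mol. The correction is a change in zero-point energy, the energy that every vibration keeps even at absolute zero: as many molecules leave as entered, and what changes is how stiff the vibrations are. Over all 14,077 computed steps in which one molecule becomes another, whatever their class, none larger than 26 non-hydrogen atoms, 0.0 kcal/mol is the median correction, and from -0.9 kcal/mol to +1.8 kcal/mol lie four in five; so a step of no known class is estimated by its electronic reaction energy unchanged, with 1.8 kcal/mol as the margin. Among 33 counted steps of this class the median correction is +2.3 kcal/mol; +2.1 kcal/mol to +2.9 kcal/mol holds four in five; the step told here stands inside that range. With the class known, add 2.3 kcal/mol to a further step's electronic reaction energy to get the one with zero-point energy, with a margin of 0.6 kcal/mol, that range's farthest reach from its median; such a margin covers the correction alone and says nothing of how accurate either reaction energy is. Here the rule by the count of molecules leaves -48.4 kcal/mol as it stands, and the calculation gives -46.2 kcal/mol: a gap of 2.2 kcal/mol, outside that rule's margin of 1.8 kcal/mol. With the class known, -48.4 kcal/mol plus 2.3 kcal/mol comes to -46.1 kcal/mol, which leaves 0.1 kcal/mol to the computed -46.2 kcal/mol, inside the class's margin of 0.6 kcal/mol; of the two the class's rule lands nearer. With the geometries unchanged, a better level, ωB97M-V/def2-TZVP, gives this step an electronic reaction energy of -55.4 kcal/mol.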